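The first thought on seeing `N#CC[N:9]=[N+:8]=[N-:3].C1C[CH:1]=[C:4](C2OCCO2)C1>>N#CC[N:9]1[N:8]=[N:3][C@H:1]2CCC[C@@:4]12C1OCCO1` goes to the two ends of the azide unit and the two carbons of the ring double bond. As drawn, from left to right, this step is a 1,3-dipolar cycloaddition of an azide to an alkene. Partner A is `N#CC[N:9]=[N+:8]=[N-:3]`, which bears N3, N8 and N9, and partner B is `[CH:1]1=[C:4](C2OCCO2)CCC1`, which bears C1 and C4. In the drawing, N3 is the terminal nitrogen, N8 is the central one, and N9 carries the cyanomethyl group. The double bond lies in a carbocycle of five atoms, where C1 carries one hydrogen and C4 carries the acetal ring. Two bonds form, N9-C4 and N3-C1, and a new ring of five atoms closes through N8.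

The forecaster reasoned that the cyanomethyl group on N9 would make the terminal N3 the more electrophilic end. The forecaster pictured the donor orbital of the alkene with its larger lobe on the less substituted carbon C1. The strongest contact should be N3 with C1, and that bond should be noticeably the shorter one. The forecaster expected N9-C4 to stay longer because of the acetal ring beside it and the rehybridisation of C4 to a fully substituted centre. For the height of the barrier, the forecaster argued that the azide would have to bend and the alkene would have to pyramidalise before bonding paid off. Some help should come from the ring on becoming a fused bicyclic, and some should come from a workable orbital match between the two partners. The forecaster judged that the trisubstitution and the acetal at the N9-C4 approach would count against these gains. The forecaster concluded with a single figure for the barrier from that balance. The forecaster judged that the forming bonds would still be long at the saddle point, and it concluded that the transition state would be central.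

The calculation takes these questions one at a time. The path runs in one stage, with a single imaginary frequency of 334i cm-1 at the saddle point. The optimised structure there has an N9-C4 distance of 2.23 Å at the transition state. The forecast of 2.40 Å for N9-C4 came out 0.17 Å too long. For the other forming bond the same structure has an N3-C1 distance of 2.14 Å. The forecast of 2.12 Å for N3-C1 came out 0.02 Å too short, which counts as a hit. The path ends with an N9-C4 distance of 1.47 Å at the product end of the path and an N3-C1 distance of 1.48 Å. The motion across the saddle point divides between the two new contacts: N9-C4 makes up 36% of the stretching of the two forming bonds in the imaginary mode, and N3-C1 makes up 64% of the stretching of the two forming bonds in the imaginary mode.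

The look of the transition state is a question of how far each bond has come. For this purpose, the bond orders are of Wiberg's kind, in the IAO basis and the charges are IAO charges, at B3LYP-D3(BJ)/def2-SVP. The saddle point carries an N9-C4 bond order of 0.27 at the transition state and an N3-C1 bond order of 0.35. The bonds present from the start carry an N9-N8 bond order of 1.41, an N8-N3 bond order of 2.09 and a C4-C1 bond order of 1.49. N9-C4 has covered 28% of the way to its product bond order, and N3-C1 has covered 36% of the way to its product bond order. On average the two forming bonds stand at 32% of their change in bond order, with a synchronicity of 0.88 at the transition state. The blind forecast that the transition state would be central does not hold: this is an early transition state.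

The energies remain. What follows is electronic energy at ωB97M-V/def2-TZVP on geometries from B3LYP-D3(BJ)/def2-SVP in the gas phase, with each barrier counted from the separated molecules, wherever nothing else is named. The step as a whole comes to a -40.5 kcal/mol reaction energy at ωB97M-V/def2-TZVP//B3LYP-D3(BJ)/def2-SVP in the gas phase, in electronic energy, between the separate, relaxed molecules of the two sides. The climb to the saddle point can be split by partner, into the price of bending each molecule and the return from their contact. The 21.1 kcal/mol of electronic energy to distort partner A, the 7.2 kcal/mol of electronic energy to distort partner B and the electronic interaction energy of -22.8 kcal/mol between them add up to the barrier of 5.5 kcal/mol in electronic energy above the separated molecules at B3LYP-D3(BJ)/def2-SVP in the gas phase. Across methods, with the saddle point and the minima on both sides kept as optimised at B3LYP-D3(BJ)/def2-SVP, the barrier in electronic energy above the separated molecules in the gas phase comes to 5.5 kcal/mol at B3LYP-D3(BJ)/def2-SVP, 15.3 kcal/mol at B3LYP/6-31G(d), 4.9 kcal/mol at B3LYP-D3(BJ)/6-31G(d), 9.2 kcal/mol at M06-2X/6-31G(d) and 13.0 kcal/mol at ωB97M-V/def2-TZVP. The blind forecast of 22.5 kcal/mol for the barrier in electronic energy above the separated molecules at ωB97M-V/def2-TZVP//B3LYP-D3(BJ)/def2-SVP in the gas phase came out 9.5 kcal/mol too high.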